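Two bonds have to be made in `Cl[C:7]#[N+:6][N-:2]c1ccccc1.FC(F)(F)[C:5]#[N:1]>>FC(F)(F)[c:5]1[n:2](-c2ccccc2)[n:6][c:7](Cl)[n:1]1`: C7-N1 and N2-C5. As drawn, from left to right, this step is a 1,3-dipolar cycloaddition of a nitrile imine to a nitrile. C7 carries the chlorine, N2 carries the phenyl ring and C5 carries the trifluoromethyl group, and all three groups stay where they are. Nothing has to leave: every atom of both molecules ends up in the product, and N1, C5, N2, N6 and C7 make up its five-membered ring. At the transition state, the reacting atoms form a ring of five atoms.

Anyone planning to run this wants two things settled. How high is the pass between the two molecules? And when somebody quotes "the barrier" for this one saddle point, which of the possible figures do they mean?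

For the height, barriers are counted from the separated molecules; unless something else is named they are given in electronic energy, in the gas phase, at ωB97M-V/def2-TZVP//B3LYP-D3(BJ)/def2-SVP. On that footing, the calculation gives a 3.2 kcal/mol barrier in electronic energy above the separated molecules at ωB97M-V/def2-TZVP//B3LYP-D3(BJ)/def2-SVP in the gas phase. That is our starting figure, and each kind of energy can now be taken in turn.

With zero-point energy included, the same saddle point stands at a 4.0 kcal/mol barrier in electronic energy with zero-point energy above the separated molecules at ωB97M-V/def2-TZVP//B3LYP-D3(BJ)/def2-SVP in the gas phase. Enthalpy comes next, and here the saddle point stands at a 3.7 kcal/mol barrier in enthalpy above the separated molecules at ωB97M-V/def2-TZVP//B3LYP-D3(BJ)/def2-SVP in the gas phase. Checked with the geometry method alone, going from electronic energy to enthalpy at B3LYP-D3(BJ)/def2-SVP in the gas phase moves the barrier, counted from the separated molecules, by 0.5 kcal/mol, which counts as about the same.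

Now for free energy, the kind a synthetic chemist tends to ask for. The calculation has a 16.4 kcal/mol barrier in free energy (harmonic, 1 atm) above the separated molecules at ωB97M-V/def2-TZVP//B3LYP-D3(BJ)/def2-SVP in the gas phase. For the size of that step, going from electronic energy to free energy (harmonic, 1 atm) at B3LYP-D3(BJ)/def2-SVP in the gas phase raises the barrier, counted from the separated molecules, by 13.2 kcal/mol. A different treatment of the low modes gives a 17.3 kcal/mol barrier in free energy (low modes after Grimme, 1 atm) above the separated molecules at ωB97M-V/def2-TZVP//B3LYP-D3(BJ)/def2-SVP in the gas phase.

One choice remains. A standard state is the agreed concentration at which every dissolved species is counted when a free energy is quoted. With the harmonic treatment, this choice gives a 14.5 kcal/mol barrier in free energy (harmonic, 1 M) above the separated molecules at ωB97M-V/def2-TZVP//B3LYP-D3(BJ)/def2-SVP in the gas phase. With the low-mode treatment, it gives a 15.4 kcal/mol barrier in free energy (low modes after Grimme, 1 M) above the separated molecules at ωB97M-V/def2-TZVP//B3LYP-D3(BJ)/def2-SVP in the gas phase.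

Where does the step lead? The path shows a -83.4 kcal/mol reaction energy in electronic energy between the minima at the two ends of the path at B3LYP-D3(BJ)/def2-SVP in the gas phase. It also shows a -89.8 kcal/mol reaction energy in electronic energy between the minima at the two ends of the path at ωB97M-V/def2-TZVP//B3LYP-D3(BJ)/def2-SVP in the gas phase.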